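In `C[C:9]1=[N+:1]([O-:3])CCC1.C[N:2]=[CH2:8]>>C[C@:9]12CCC[N:1]1[O:3][N:2](C)[CH2:8]2`, the bonds to be made are C9-C8 and O3-N2; none is broken, and C9-N1 and C8-N2 each drop to a single bond. The step drawn here, read from left to right, is a 1,3-dipolar cycloaddition of a nitrone to an imine. This way round is one of two ways in which these two partners could add; calculation alone does not settle which way such partners take in an experiment. The left side holds two molecules. The nitrone `C[C:9]1=[N+:1]([O-:3])CCC1` is a five-membered ring of N1, C9 and three methylene carbons. C9 and N1 are doubly bonded; N1 carries a formal positive charge, and O3, bonded to N1 alone, carries a formal negative charge. C9 bears a methyl group. The imine `[CH2:8]=[N:2]C` is an open chain: C8 is a methylene end, doubly bonded to N2, and N2 bears a methyl group. The right side holds one molecule, the bicycle `C[N:2]1[CH2:8][C@@:9]2(C)CCC[N:1]2[O:3]1`. Its new five-membered ring runs through O3, N1, C9, C8 and N2, and it shares C9-N1 with the ring of the nitrone. N1 and O3 carry no formal charge here: N1 has three single bonds, to C9, O3 and a ring methylene, and O3 links N1 to N2. C9 is bonded to a methyl group, a ring methylene, N1 and C8, and is drawn as a stereocentre. C8 is a methylene between C9 and N2. Both levels are run on one set of geometries, from B3LYP-D3(BJ)/def2-SVP; the energies are electronic, in the gas phase; by reaction energy is meant the difference between the separate, relaxed molecules of the two sides. At B3LYP-D3(BJ)/def2-SVP this step's reaction energy is 4.9 kcal/mol; at B3LYP-D3(BJ)/def2-TZVP it is 11.3 kcal/mol, a shift of +6.4 kcal/mol. Within the class, over 73 counted steps, the shift has a median of +7.7 kcal/mol, eight of ten from +6.9 kcal/mol to +9.6 kcal/mol; not among those counted, this step lies under that span. For a further step in this class, add 7.7 kcal/mol to its reaction energy at B3LYP-D3(BJ)/def2-SVP to estimate the one at B3LYP-D3(BJ)/def2-TZVP; 1.9 kcal/mol is the margin, that span's farthest reach from its median; it is the shift's spread that the margin measures: how near either level comes to the true value is another matter. Worked on this step, 4.9 kcal/mol plus 7.7 kcal/mol makes 12.6 kcal/mol, where B3LYP-D3(BJ)/def2-TZVP gives 11.3 kcal/mol; the difference, 1.3 kcal/mol, is inside the margin; since the margin is the span's longer side, a step beyond the end nearer the median can still lie inside it. With the geometries unchanged, a better level, ωB97M-V/def2-TZVP, gives this step a reaction energy of +0.4 kcal/mol.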